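The drawing comes first, and nothing beyond it is taken on trust: `Fc1cc(F)cc([C:1]#[N+:9][CH2-:7])c1.C[N:2]=[CH2:3]>>C[N:2]1[CH2:7][N:9]=[C:1](c2cc(F)cc(F)c2)[CH2:3]1`. C1 carries a phenyl ring with two fluorine atoms on it and is bonded to N9, which in turn is bonded to C7. N9 bears the formal positive charge. C7 is a methylene end with the formal negative charge. In the partner, N2 carries a methyl group and is joined by a double bond to C3, a second methylene end.

Now compare the two sides of the arrow. Two bonds form, C1-C3 and C7-N2, while C1-N9 drops from a triple to a double bond and C3-N2 drops to a single bond. The product as drawn holds a five-membered ring and shows no formal charge. The phenyl ring with its two fluorine atoms stays on its carbon, and the methyl group stays on its nitrogen.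

The step drawn here, read from left to right, is a 1,3-dipolar cycloaddition of a nitrile ylide to an imine.

Energies and distances have to come from the calculation. Here the level is B3LYP-D3(BJ)/def2-SVP in the gas phase, energies are told in electronic energy and a barrier is measured from the complex of the two partners, save where something else is named. Bond orders are Wiberg bond orders in the IAO basis and charges are IAO charges.

Start with the two pairs of atoms that must end up bonded. How far apart do C1 and C3 stand, and C7 and N2, at a point on the climb? The point at 27% of the stretch of the path in which the bonds change has an electronic energy at B3LYP-D3(BJ)/def2-SVP in the gas phase of 7.9 kcal/mol above the complex of the two partners, with 2.51 Å for C1-C3 (bond order 0.15), 2.60 Å for C7-N2 (0.10).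

The next thing to pin down is the saddle point, with the same four atoms in view. Where on the way does it lie? The transition state is reached at 43% of the stretch of the path in which the bonds change.

A position says nothing about a height. How high is that saddle point? The climb comes out as a barrier of 9.5 kcal/mol in electronic energy above the complex of the two partners at B3LYP-D3(BJ)/def2-SVP in the gas phase. Beside it stands a barrier of 10.5 kcal/mol in electronic energy above the complex of the two partners at ωB97M-V/def2-TZVP//B3LYP-D3(BJ)/def2-SVP in the gas phase.

The height leaves the state of the bonds open. How far have C1-C3 and C7-N2 come at the transition state? The two forming bonds have made 25% of their change in bond order at the transition state, on average: by that measure (under 40% early, over 60% late) it is early; where it lies on the way, in per cent of the stretch, is another measure. The path runs in one stage.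

Back to the same two bonds, C1-C3 and C7-N2, for one further check. What lengths and bond orders do they show once the stretch has run its course? The point at 100% of the stretch of the path in which the bonds change has an electronic energy at B3LYP-D3(BJ)/def2-SVP in the gas phase of 41.9 kcal/mol below the complex of the two partners, with 1.72 Å for C1-C3 (bond order 0.91), 1.50 Å for C7-N2 (0.97).

The path goes on beyond the point at 100% of that stretch: the energy there is still 16.6 kcal/mol above the minimum at the product end of the path. The calculation gives a -58.5 kcal/mol reaction energy in electronic energy between the minima at the two ends of the path at B3LYP-D3(BJ)/def2-SVP in the gas phase.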